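What barrier and reaction energy belong to the loss of sulfur dioxide from `C[C:8]1=[C:5]([N+](=O)[O-])[CH2:6][S:3](=O)(=O)[CH2:2]1`, and how far do these numbers differ from level to level?

Two bonds have to break, C6-S3 and C2-S3, and S3 leaves with its two oxygens as sulfur dioxide. In the carbon frame, C6-C5 rises to a double bond, C8-C2 rises to a double bond, and C5-C8 drops to a single bond. The five-membered ring as drawn holds C8, C5, C6, S3 and C2, with the nitro group on C5 and the methyl group on C8; opening it leaves the diene `C=C(C)C(=C)[N+](=O)[O-]`. The saddle point and the minima on both sides were optimised at B3LYP-D3(BJ)/def2-SVP, and every other level here is a single point on those structures. How high is the saddle point, what is the reaction energy, and what does each further level give?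

Unless something else is named, an energy here is an electronic energy at B3LYP-D3(BJ)/def2-SVP in the gas phase, and a barrier is counted from the reactant at its lowest located minimum. For the loss of sulfur dioxide, the calculation gives a barrier of 21.0 kcal/mol in electronic energy above the reactant at its lowest located minimum at B3LYP-D3(BJ)/def2-SVP in the gas phase. The step also carries a 9.7 kcal/mol reaction energy in electronic energy between the separate, relaxed molecules of the two sides at B3LYP-D3(BJ)/def2-SVP in the gas phase.

Start with the functional of the geometry, paired with a second basis set. This pairing brings a barrier of 24.4 kcal/mol in electronic energy above the reactant at its lowest located minimum at B3LYP-D3(BJ)/6-31G(d)//B3LYP-D3(BJ)/def2-SVP in the gas phase. Beside it stands a 13.9 kcal/mol reaction energy in electronic energy between the separate, relaxed molecules of the two sides at B3LYP-D3(BJ)/6-31G(d)//B3LYP-D3(BJ)/def2-SVP in the gas phase. How large is the shift in the barrier? In electronic energy in the gas phase, the change from B3LYP-D3(BJ)/def2-SVP to B3LYP-D3(BJ)/6-31G(d)//B3LYP-D3(BJ)/def2-SVP raises the barrier, counted from the reactant at its lowest located minimum, by 3.4 kcal/mol.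

Now the basis set of the geometry returns, with a second functional. Here the calculation arrives at a barrier of 28.9 kcal/mol in electronic energy above the reactant at its lowest located minimum at PBE0-D3(BJ)/def2-SVP//B3LYP-D3(BJ)/def2-SVP in the gas phase. With it comes a 21.5 kcal/mol reaction energy in electronic energy between the separate, relaxed molecules of the two sides at PBE0-D3(BJ)/def2-SVP//B3LYP-D3(BJ)/def2-SVP in the gas phase. And the shift? In electronic energy in the gas phase, the change from B3LYP-D3(BJ)/def2-SVP to PBE0-D3(BJ)/def2-SVP//B3LYP-D3(BJ)/def2-SVP raises the barrier, counted from the reactant at its lowest located minimum, by 7.9 kcal/mol.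

A third functional appears with two basis sets. With the first, the step has a barrier of 31.2 kcal/mol in electronic energy above the reactant at its lowest located minimum at ωB97X-D/6-311+G(d,p)//B3LYP-D3(BJ)/def2-SVP in the gas phase, and the two sides are separated by a 14.0 kcal/mol reaction energy in electronic energy between the separate, relaxed molecules of the two sides at ωB97X-D/6-311+G(d,p)//B3LYP-D3(BJ)/def2-SVP in the gas phase. What is the shift here? In electronic energy in the gas phase, the change from B3LYP-D3(BJ)/def2-SVP to ωB97X-D/6-311+G(d,p)//B3LYP-D3(BJ)/def2-SVP raises the barrier, counted from the reactant at its lowest located minimum, by 10.2 kcal/mol.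

With the second, the computed values are a barrier of 35.9 kcal/mol in electronic energy above the reactant at its lowest located minimum at ωB97X-D/def2-TZVP//B3LYP-D3(BJ)/def2-SVP in the gas phase and a 19.6 kcal/mol reaction energy in electronic energy between the separate, relaxed molecules of the two sides at ωB97X-D/def2-TZVP//B3LYP-D3(BJ)/def2-SVP in the gas phase. The shift for this pairing? In electronic energy in the gas phase, the change from B3LYP-D3(BJ)/def2-SVP to ωB97X-D/def2-TZVP//B3LYP-D3(BJ)/def2-SVP raises the barrier, counted from the reactant at its lowest located minimum, by 14.9 kcal/mol.

The round ends with a fourth functional. It assigns the step a barrier of 35.0 kcal/mol in electronic energy above the reactant at its lowest located minimum at ωB97M-V/def2-TZVP//B3LYP-D3(BJ)/def2-SVP in the gas phase, along with a 19.0 kcal/mol reaction energy in electronic energy between the separate, relaxed molecules of the two sides at ωB97M-V/def2-TZVP//B3LYP-D3(BJ)/def2-SVP in the gas phase. One shift remains to be stated: in electronic energy in the gas phase, the change from B3LYP-D3(BJ)/def2-SVP to ωB97M-V/def2-TZVP//B3LYP-D3(BJ)/def2-SVP raises the barrier, counted from the reactant at its lowest located minimum, by 13.9 kcal/mol.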